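Let us read the groups off the drawing: `c1ccc([N-:9][N+:5]#[CH:6])cc1.C[C:3]#[C:4]c1ccoc1>>C[c:3]1[cH:6][n:5][n:9](-c2ccccc2)[c:4]1-c1ccoc1`. N9 carries a phenyl ring and a formal negative charge. Its neighbour N5 carries the formal positive charge and shares a triple bond with C6. C6 bears one hydrogen and nothing else. On the other partner, C3 and C4 share a triple bond. C3 bears a methyl group and C4 bears a furan ring. As drawn, from left to right, this step is a 1,3-dipolar cycloaddition of a nitrile imine to an alkyne. C6-C3 and N9-C4 are the new bonds. Walking round the ring of the product we meet C3, C6, N5, N9 and C4, with the phenyl ring and the furan ring on neighbouring atoms.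

What should such a pair do? The forecaster reasoned that a lone hydrogen on C6 would leave that end of the dipole open. It reasoned that the dipole should also be high in energy. An internal alkyne should cost something against a terminal one. The forecaster concluded that the barrier should be low. For the overall energy, the forecaster reasoned that two pi bonds would be traded for two new sigma bonds and an aromatic ring. It expected the unstable dipole to be consumed on the way. The forecaster concluded that the step should be strongly downhill.

Time to put numbers on the board. Unless something else is named, barriers are counted from the separated molecules and given in electronic energy, in the gas phase, at ωB97M-V/def2-TZVP//B3LYP-D3(BJ)/def2-SVP. The calculation gives an 8.8 kcal/mol barrier at ωB97M-V/def2-TZVP//B3LYP-D3(BJ)/def2-SVP in the gas phase, in electronic energy, above the separated molecules. The blind forecast of 11.0 kcal/mol for the barrier in electronic energy above the separated molecules at ωB97M-V/def2-TZVP//B3LYP-D3(BJ)/def2-SVP in the gas phase proved 2.2 kcal/mol too high.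

Now we keep the same structures and change the level. With the saddle point and the minima on both sides kept as optimised at B3LYP-D3(BJ)/def2-SVP, the barrier in electronic energy above the separated molecules in the gas phase comes to 4.2 kcal/mol at B3LYP-D3(BJ)/def2-SVP, 12.8 kcal/mol at B3LYP/6-31G(d), 4.4 kcal/mol at PBE0-D3(BJ)/def2-SVP, 8.1 kcal/mol at ωB97X-D/6-311+G(d,p) and 8.8 kcal/mol at ωB97M-V/def2-TZVP. Next we pair these values with the level that gave the geometries. In electronic energy in the gas phase, the change from B3LYP-D3(BJ)/def2-SVP to B3LYP/6-31G(d)//B3LYP-D3(BJ)/def2-SVP raises the barrier, counted from the separated molecules, by 8.6 kcal/mol. Moving down the board, in electronic energy in the gas phase, the change from B3LYP-D3(BJ)/def2-SVP to PBE0-D3(BJ)/def2-SVP//B3LYP-D3(BJ)/def2-SVP moves the barrier, counted from the separated molecules, by 0.2 kcal/mol: the two values count as about the same. Finally, in electronic energy in the gas phase, the change from B3LYP-D3(BJ)/def2-SVP to ωB97X-D/6-311+G(d,p)//B3LYP-D3(BJ)/def2-SVP raises the barrier, counted from the separated molecules, by 3.9 kcal/mol.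

Where does the step lead? The step has a -99.7 kcal/mol reaction energy at ωB97M-V/def2-TZVP//B3LYP-D3(BJ)/def2-SVP in the gas phase, in electronic energy, between the minima at the two ends of the path. We also write a -94.5 kcal/mol reaction energy at B3LYP-D3(BJ)/def2-SVP in the gas phase, in electronic energy, between the minima at the two ends of the path. We add a -106.6 kcal/mol reaction energy at ωB97M-V/def2-TZVP//B3LYP-D3(BJ)/def2-SVP in the gas phase, in electronic energy, between the separate, relaxed molecules of the two sides. On the overall energy, the blind forecast of -82.0 kcal/mol for the reaction energy in electronic energy between the separate, relaxed molecules of the two sides at ωB97M-V/def2-TZVP//B3LYP-D3(BJ)/def2-SVP in the gas phase proved 24.6 kcal/mol too high.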